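`O=[S:8]1(=O)[CH2:5][CH:3]=[C:6](c2ccc(Br)cc2)[CH2:9]1`

Which bonds have to be made and broken among C5-S8, C9-S8, C5-C3, C3-C6 and C6-C9 in `O=[S:8]1(=O)[CH2:5][CH:3]=[C:6](c2ccc(Br)cc2)[CH2:9]1>>O=[S:8]=O.Brc1ccc([C:6]([CH:3]=[CH2:5])=[CH2:9])cc1`? The step drawn here, read from left to right, is a cheletropic loss of sulfur dioxide from a 3-sulfolene to a diene. What do you have on the left? You have a single reactant built on a five-membered ring of one sulfur and four carbons, and that sulfur carries two doubly bonded oxygens. Go round the ring from S8 and you meet C5, C3, C6 and C9. C5 and C9 are methylene carbons, each bonded to S8. C3 bears one hydrogen, C6 bears a para-bromophenyl group, and the ring's double bond is C3-C6. What is gone on the right? C5-S8 and C9-S8 break, and S8 leaves with its two oxygens as the small product, `O=S=O`. What becomes of the carbons? They form the second product, the diene `[CH2:5]=[CH:3][C:6](=[CH2:9])c1ccc(Br)cc1`, an open chain running C5, C3, C6, C9, with the aryl ring on the inner carbon C6. Does any new pair of atoms become bonded? No, the new bonding lies between neighbours: C5-C3 rises to a double bond, C6-C9 rises to a double bond, and C3-C6 drops to a single bond. A reaction energy is the difference between the separate, relaxed molecules of the two sides; one set of geometries, optimised at B3LYP-D3(BJ)/def2-SVP, serves both levels; the energies are electronic, in the gas phase. The reaction energy of this step is 3.1 kcal/mol at B3LYP/def2-SVP, 9.3 kcal/mol at B3LYP-D3(BJ)/def2-SVP; the shift is +6.2 kcal/mol. In this class, with 493 steps counted, the shift has a median of +7.6 kcal/mol, eight of ten from +6.3 kcal/mol to +10.1 kcal/mol; this step, one of those counted, lies under that span. On a further step of the class, add 7.6 kcal/mol to the value at B3LYP/def2-SVP, and the result estimates that step's reaction energy at B3LYP-D3(BJ)/def2-SVP; 2.5 kcal/mol is the margin, as far as that span reaches from the median; such a margin covers the move from one level to the other and says nothing of the error left at the second. Worked on this step, 3.1 kcal/mol plus 7.6 kcal/mol makes 10.7 kcal/mol; the value computed at B3LYP-D3(BJ)/def2-SVP is 9.3 kcal/mol, a gap of 1.4 kcal/mol, inside the margin; since the margin is the span's longer side, a step beyond the end nearer the median can still lie inside it. With the geometries unchanged, a better level, ωB97M-V/def2-TZVP, gives this step a reaction energy of +18.2 kcal/mol.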